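`COC[C:5]([N-:7][N+:4]#[C:2]C)=[O:6]`

In the reactant, C2 carries a methyl group and is triply bonded to N4, which bears the positive formal charge. N4 is bonded to N7, which bears the negative formal charge, and N7 is joined to the carbonyl carbon C5. C5 is double-bonded to O6 and also carries the methoxymethyl group. The step as drawn is `COC[C:5]([N-:7][N+:4]#[C:2]C)=[O:6]>>COC[c:5]1[n:7][n:4][c:2](C)[o:6]1`. The step drawn here, read from left to right, is a ring closure of an N-acyl nitrile imine to a 1,3,4-oxadiazole. One bond is drawn as new: C2-O6 forms, joining the methyl-bearing carbon to the carbonyl oxygen. In the drawn ring, C2-N4 drops to a double bond, C5-O6 drops to a single bond and N7-C5 rises to a double bond. The ring of the product has five members.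

How high is the barrier to this closure? Does that number move with the kind of energy, the level of theory and the medium? And where does the step end in energy?

What follows is electronic energy at ωB97M-V/def2-TZVP on geometries from B3LYP-D3(BJ)/def2-SVP in the gas phase wherever nothing else is named, with each barrier counted from the reactant at its lowest located minimum. The closure of C2-O6 faces a 5.1 kcal/mol barrier in electronic energy above the reactant at its lowest located minimum at ωB97M-V/def2-TZVP//B3LYP-D3(BJ)/def2-SVP in the gas phase.

The first term to bring in is vibrational. Zero-point energy is the vibrational energy that a molecule retains even at absolute zero. With it included, the calculation has a 4.6 kcal/mol barrier in electronic energy with zero-point energy above the reactant at its lowest located minimum at ωB97M-V/def2-TZVP//B3LYP-D3(BJ)/def2-SVP in the gas phase. Enthalpy comes next, as a 4.1 kcal/mol barrier in enthalpy above the reactant at its lowest located minimum at ωB97M-V/def2-TZVP//B3LYP-D3(BJ)/def2-SVP in the gas phase. Free energy brings a 5.1 kcal/mol barrier in free energy (harmonic, 1 atm) above the reactant at its lowest located minimum at ωB97M-V/def2-TZVP//B3LYP-D3(BJ)/def2-SVP in the gas phase. The treatment of low modes gives a 5.0 kcal/mol barrier in free energy (low modes after Grimme, 1 atm) above the reactant at its lowest located minimum at ωB97M-V/def2-TZVP//B3LYP-D3(BJ)/def2-SVP in the gas phase. The standard state is the last choice of this kind, with a 5.1 kcal/mol barrier in free energy (harmonic, 1 M) above the reactant at its lowest located minimum at ωB97M-V/def2-TZVP//B3LYP-D3(BJ)/def2-SVP in the gas phase and a 5.0 kcal/mol barrier in free energy (low modes after Grimme, 1 M) above the reactant at its lowest located minimum at ωB97M-V/def2-TZVP//B3LYP-D3(BJ)/def2-SVP in the gas phase.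

Now the level of theory. Side by side, the barrier in electronic energy above the reactant at its lowest located minimum in the gas phase, always with the saddle point and the minima on both sides as optimised at B3LYP-D3(BJ)/def2-SVP, comes to 7.1 kcal/mol at B3LYP-D3(BJ)/def2-SVP, 5.1 kcal/mol at B3LYP-D3(BJ)/6-31G(d), 6.4 kcal/mol at PBE0-D3(BJ)/def2-TZVP, 6.5 kcal/mol at ωB97X-D/6-311+G(d,p) and 5.1 kcal/mol at ωB97M-V/def2-TZVP. Each alternative can also be set against the level of the geometries themselves. Taken that way, going from B3LYP-D3(BJ)/def2-SVP to B3LYP-D3(BJ)/6-31G(d)//B3LYP-D3(BJ)/def2-SVP, in electronic energy in the gas phase, lowers the barrier, counted from the reactant at its lowest located minimum, by 2.0 kcal/mol. Against that same reference, going from B3LYP-D3(BJ)/def2-SVP to PBE0-D3(BJ)/def2-TZVP//B3LYP-D3(BJ)/def2-SVP, in electronic energy in the gas phase, moves the barrier, counted from the reactant at its lowest located minimum, by 0.7 kcal/mol, which counts as about the same, and going from B3LYP-D3(BJ)/def2-SVP to ωB97X-D/6-311+G(d,p)//B3LYP-D3(BJ)/def2-SVP, in electronic energy in the gas phase, moves the barrier, counted from the reactant at its lowest located minimum, by 0.6 kcal/mol, which counts as about the same.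

Last comes the medium. Going from the gas phase to a conductor-like polarizable continuum model of acetonitrile at B3LYP-D3(BJ)/def2-SVP, in electronic energy, raises the barrier, counted from the reactant at its lowest located minimum, by 1.6 kcal/mol, and going from the gas phase to the SMD (solvation model based on density) continuum model of acetonitrile at B3LYP-D3(BJ)/def2-SVP, in electronic energy, raises the barrier, counted from the reactant at its lowest located minimum, by 1.6 kcal/mol. A second solvent enters as well: going from the gas phase to a conductor-like polarizable continuum model of toluene at B3LYP-D3(BJ)/def2-SVP, in electronic energy, moves the barrier, counted from the reactant at its lowest located minimum, by 0.8 kcal/mol, which counts as about the same, and going from the gas phase to the SMD (solvation model based on density) continuum model of toluene at B3LYP-D3(BJ)/def2-SVP, in electronic energy, raises the barrier, counted from the reactant at its lowest located minimum, by 1.3 kcal/mol.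

The ring closure has a reaction energy in electronic energy between the minima at the two ends of the path at ωB97M-V/def2-TZVP//B3LYP-D3(BJ)/def2-SVP in the gas phase that comes to -39.2 kcal/mol. The step also shows a reaction energy in electronic energy between the minima at the two ends of the path at B3LYP-D3(BJ)/def2-SVP in the gas phase that comes to -30.6 kcal/mol.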